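`C[CH2:8][OH:3].Fc1c(F)c(F)c([C:6](C(F)(F)F)=[O:4])c(F)c1F`

Look first at what sits on the reacting atoms as drawn. C8 carries a methyl group and H8, and it is bonded to O3, which carries H3. C6 carries a trifluoromethyl group and a pentafluorophenyl ring, and it is double-bonded to O4. Here is the step as a whole: `C[CH2:8][OH:3].Fc1c(F)c(F)c([C:6](C(F)(F)F)=[O:4])c(F)c1F>>C[CH:8]=[O:3].Fc1c(F)c(F)c([C@@H:6](C(F)(F)F)[OH:4])c(F)c1F`. As drawn, from left to right, this step is an uncatalysed transfer of two hydrogens from an alcohol to a carbonyl group.

Which bonds must change? Read them off and you find H8-C8 and O3-H3 breaking, while H8-C6 and H3-O4 form. C8-O3 rises to a double bond, and C6-O4 drops to a single bond.

What might you guess from the drawing alone? The forecaster reasoned that the two fluorinated groups would make C6 a good acceptor of H8. It reasoned that O4 would then become basic enough to pull H3 off O3. The forecaster concluded that the breaking of O3-H3 would begin before H3-O4 was substantially formed. The forecaster pictured one continuous path through one transition state. The forecaster judged the step to be roughly balanced and expected the transition state to sit near the middle. The forecaster guessed a height for the barrier as well, counted from the complex.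

Now you can turn to the calculation. Unless something else is named, an energy here is an electronic energy at B3LYP-D3(BJ)/def2-SVP in the gas phase and a barrier is counted from the complex of the two partners. Bond orders are Wiberg bond orders in the IAO basis. Walk with me along the path, and keep your eye on H8-C6 and H3-O4. 1% of the way along the stretch of the path in which the bonds change, the electronic energy at B3LYP-D3(BJ)/def2-SVP in the gas phase lies 10.1 kcal/mol above the complex of the two partners; H8-C6 measures 1.92 Å (bond order 0.06), H3-O4 measures 1.77 Å (0.07), H8-C8 measures 1.11 Å (0.88), O3-H3 measures 0.97 Å (0.80).

How high is the barrier? You find a barrier of 28.7 kcal/mol at ωB97M-V/def2-TZVP//B3LYP-D3(BJ)/def2-SVP in the gas phase, in electronic energy, above the complex of the two partners. Beside it stands a barrier of 22.8 kcal/mol at B3LYP-D3(BJ)/def2-SVP in the gas phase, in electronic energy, above the complex of the two partners. The blind forecast of 30.0 kcal/mol for the barrier in electronic energy above the complex of the two partners at B3LYP-D3(BJ)/def2-SVP in the gas phase proved 7.2 kcal/mol too high.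

Where does the transition state lie? The transition state lies at 59% of the stretch of the path in which the bonds change. The blind forecast that the transition state would be central holds: judged by how far the bond changes have come at the transition state, 46% on average (under 40% early, over 60% late), the transition state is central; the per cent of the stretch says where it lies on the way, which is another measure.

Now take the two bonds at H8. H8-C8 and H8-C6 are about equally far along at the transition state. Then the two bonds at H3: at the transition state, O3-H3 and H3-O4 are about equally far along.

Do the two breaking bonds change together or one after the other? Along the path H8-C8 and O3-H3 change together. As to the sequence at H3, the blind forecast that O3-H3 would change before H3-O4 along the path stays open: the calculation does not settle it.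

And how many stages does the path have? The forecast that the path would run in one stage holds: the path has a single stage.

Go on now and read H8-C8 and O3-H3 once more. 94% of the way along the stretch of the path in which the bonds change, the electronic energy at B3LYP-D3(BJ)/def2-SVP in the gas phase lies 3.8 kcal/mol above the complex of the two partners; H8-C6 measures 1.10 Å (bond order 0.84), H3-O4 measures 0.99 Å (0.73), H8-C8 measures 1.75 Å (0.07), O3-H3 measures 1.57 Å (0.13). At 94% of that stretch the path is not yet at its end: the energy there lies 16.0 kcal/mol above the minimum at the product end of the path. The calculation gives a reaction energy of -12.2 kcal/mol at B3LYP-D3(BJ)/def2-SVP in the gas phase, in electronic energy, between the minima at the two ends of the path. At this level and between these minima, the step runs further downhill than the roughly balanced one that the forecaster expected.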